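`CC(C)[C:4]#[N+:8][O-:9].O=C[C:3](Cl)=[CH2:6]`

Bonds to be made: C4-C6 forms and O9-C3 forms. Those are the only two new bonds, and nothing is marked as breaking outright. The partners are the nitrile oxide `CC(C)[C:4]#[N+:8][O-:9]`, with an isopropyl group on C4 and the formal charges on N8 and O9, and the alkene `O=C[C:3](Cl)=[CH2:6]`, where C3 carries both the chlorine and the aldehyde group and C6 is the plain methylene end. In the drawn structures C4-N8 goes from triple to double, and C6-C3 drops to a single bond. The product is `CC(C)[C:4]1=[N:8][O:9][C@:3](Cl)(C=O)[CH2:6]1`, a ring of five atoms as drawn, with the oxygen attached to the substituted carbon C3 and the carbon end C4 attached to C6.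

At the saddle point the reacting atoms C4, N8, O9, C3 and C6 form a ring of five atoms, and the aldehyde carbonyl group is noted as s-cis to the reacting C6-C3 double bond. All structures, meaning the saddle point and the minima on both sides, were optimised at B3LYP-D3(BJ)/def2-SVP in the gas phase; every other level below is a single point on those geometries.

Convention for these notes: unless something else is named, an energy here is an electronic energy at B3LYP-D3(BJ)/def2-SVP in the gas phase, and a barrier is counted from the separated molecules.

How high is the barrier at the geometry's own level, and what does the step release? For the climb the calculation gives a 3.7 kcal/mol barrier in electronic energy above the separated molecules at B3LYP-D3(BJ)/def2-SVP in the gas phase. Across the step there is a reaction energy in electronic energy between the separate, relaxed molecules of the two sides at B3LYP-D3(BJ)/def2-SVP in the gas phase that comes to -44.1 kcal/mol.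

What does the other basis set with the same functional name give? On the same geometries the result is a 2.8 kcal/mol barrier in electronic energy above the separated molecules at B3LYP-D3(BJ)/6-31G(d)//B3LYP-D3(BJ)/def2-SVP in the gas phase. As for the shift, in electronic energy in the gas phase, the change from B3LYP-D3(BJ)/def2-SVP to B3LYP-D3(BJ)/6-31G(d)//B3LYP-D3(BJ)/def2-SVP moves the barrier, counted from the separated molecules, by 0.9 kcal/mol, which counts as about the same.

Now the levels with the second functional name, one basis set after another. Keeping the geometry's basis set, I get an 8.2 kcal/mol barrier in electronic energy above the separated molecules at ωB97X-D/def2-SVP//B3LYP-D3(BJ)/def2-SVP in the gas phase, and in electronic energy in the gas phase, the change from B3LYP-D3(BJ)/def2-SVP to ωB97X-D/def2-SVP//B3LYP-D3(BJ)/def2-SVP raises the barrier, counted from the separated molecules, by 4.5 kcal/mol. Next in the series comes a 9.4 kcal/mol barrier in electronic energy above the separated molecules at ωB97X-D/6-311+G(d,p)//B3LYP-D3(BJ)/def2-SVP in the gas phase. Against the home level, in electronic energy in the gas phase, the change from B3LYP-D3(BJ)/def2-SVP to ωB97X-D/6-311+G(d,p)//B3LYP-D3(BJ)/def2-SVP raises the barrier, counted from the separated molecules, by 5.7 kcal/mol. The third basis set returns an 11.0 kcal/mol barrier in electronic energy above the separated molecules at ωB97X-D/def2-TZVP//B3LYP-D3(BJ)/def2-SVP in the gas phase. Here in electronic energy in the gas phase, the change from B3LYP-D3(BJ)/def2-SVP to ωB97X-D/def2-TZVP//B3LYP-D3(BJ)/def2-SVP raises the barrier, counted from the separated molecules, by 7.4 kcal/mol. For the reaction energy, this same level has a reaction energy in electronic energy between the separate, relaxed molecules of the two sides at ωB97X-D/def2-TZVP//B3LYP-D3(BJ)/def2-SVP in the gas phase that comes to -45.5 kcal/mol.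

What about the remaining level? On those geometries the climb comes out as a 9.5 kcal/mol barrier in electronic energy above the separated molecules at ωB97M-V/def2-TZVP//B3LYP-D3(BJ)/def2-SVP in the gas phase. It also has a reaction energy in electronic energy between the separate, relaxed molecules of the two sides at ωB97M-V/def2-TZVP//B3LYP-D3(BJ)/def2-SVP in the gas phase that comes to -50.7 kcal/mol. For the shift to note down, in electronic energy in the gas phase, the change from B3LYP-D3(BJ)/def2-SVP to ωB97M-V/def2-TZVP//B3LYP-D3(BJ)/def2-SVP raises the barrier, counted from the separated molecules, by 5.8 kcal/mol.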